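Question: which bonds change in the step `C[N:2]([SiH3:5])[C:8](c1cccc(C(F)(F)F)c1)=[O:7]>>C/[N:2]=[C:8](\c1cccc(C(F)(F)F)c1)[O:7][SiH3:5]`, and what barrier does it have?

Si5-O7 has to be made and Si5-N2 has to be broken. As drawn, from left to right, this step is a 1,3-shift of a silyl group from nitrogen to oxygen.

The reactant is a neutral tertiary amide. Its carbonyl carbon, C8, carries a double bond to O7, a single bond to N2 and a benzene ring. N2 is the amide nitrogen: besides C8, it bears a methyl group and the silyl group, whose silicon atom, Si5, holds three hydrogens. O7 is terminal in the reactant and is bonded to C8 alone. The benzene ring has one substituent besides C8, a trifluoromethyl group in the meta position relative to C8.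

Si5 keeps its three hydrogens and changes only the heteroatom to which it is bonded. N2-C8 rises to a double bond, and C8-O7 drops to a single bond. The methyl group, the benzene ring and the trifluoromethyl group take no part in these bond changes and stand unchanged in both structures.

The product is a neutral silyl imidate. O7 now bears Si5 as well as C8, while N2 bears the methyl group and has its new double bond to C8. As drawn, the methyl group on N2 and the benzene ring on C8 stand on the same side of the N2-C8 double bond, with O7 on the opposite side.

The geometries come from B3LYP-D3(BJ)/def2-SVP; the barriers, electronic energies in the gas phase, count from the reactant at its lowest located minimum. From B3LYP/def2-SVP to B3LYP-D3(BJ)/def2-SVP this step's barrier goes from 11.0 kcal/mol to 12.1 kcal/mol: by +1.1 kcal/mol. Among the 77 steps of its class computed alike the median move is +1.0 kcal/mol; between +0.5 kcal/mol and +1.5 kcal/mol lie eight of ten: this step lies inside that span. What to allow for on a next step of this class computed alike: 0.5 kcal/mol around the barrier at B3LYP/def2-SVP with the class's median added, as in eight of ten or more of these steps. This step's own sum, 12.0 kcal/mol, misses its barrier at B3LYP-D3(BJ)/def2-SVP by 0.1 kcal/mol: within the allowance.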